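`C[C:1](N)([O:7][CH2:9][CH3:5])[NH2:4]`

Six atoms carry every change in this step, and at the saddle point they stand in one ring: C1, O7, C9, C5, H4 and N4. The starting molecule is `C[C:1](N)([O:7][CH2:9][CH3:5])[NH2:4]`. In it C1 holds a methyl group, an amino group, the ethoxy oxygen O7 and the nitrogen N4, and N4 holds H4. Going round the ring, C1-O7 breaks, C9-C5 breaks and N4-H4 breaks, while C5-H4 forms. One bond forms and three break. What remains of the ethoxy group is split in two: C9 and O7 leave as `[CH2:9]=[O:7]`, where C9-O7 rises to a double bond, and C5 leaves with H4 as `C`. On the other side C1-N4 rises to a double bond, which gives `[H]/N=C(/C)N`. The whole step reads `C[C:1](N)([O:7][CH2:9][CH3:5])[NH2:4]>>[H]/[N:4]=[C:1](/C)N.[O:7]=[CH2:9].[CH4:5]`.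

What has to be known before any height is quoted? Where the structures come from, and what kind of energy is meant. The saddle point and the minima on both sides of it were optimised at B3LYP-D3(BJ)/def2-SVP in the gas phase, and the other two levels are single points on those structures. As for the convention, energies are given in electronic energy at B3LYP-D3(BJ)/def2-SVP in the gas phase, unless something else is named, and a barrier is counted from the minimum at the reactant end of the path.

How much does the height of this saddle point depend on the level that is asked? Which way does each change of level push it, and by how much? For one of the two, going from B3LYP-D3(BJ)/def2-SVP to M06-2X/def2-TZVP//B3LYP-D3(BJ)/def2-SVP, in electronic energy in the gas phase, raises the barrier, counted from the minimum at the reactant end of the path, by 8.8 kcal/mol. For the other, going from B3LYP-D3(BJ)/def2-SVP to ωB97M-V/def2-TZVP//B3LYP-D3(BJ)/def2-SVP, in electronic energy in the gas phase, raises the barrier, counted from the minimum at the reactant end of the path, by 7.7 kcal/mol.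

A shift says nothing until the heights themselves are on view. How high, then, does the ring of six stand above the starting molecule at each of the three levels? In the same order of levels, keeping the structures of the saddle point and of the minima on both sides as B3LYP-D3(BJ)/def2-SVP gave them, the barrier in electronic energy above the minimum at the reactant end of the path in the gas phase is 59.3 kcal/mol at B3LYP-D3(BJ)/def2-SVP, 68.1 kcal/mol at M06-2X/def2-TZVP and 67.0 kcal/mol at ωB97M-V/def2-TZVP.

What is left to ask is where the path ends. How do the three fragments, held as the minimum at the product end, stand against the starting molecule? At the geometry's own level the calculation finds a reaction energy in electronic energy between the minima at the two ends of the path at B3LYP-D3(BJ)/def2-SVP in the gas phase that comes to 12.9 kcal/mol. The first single point yields a reaction energy in electronic energy between the minima at the two ends of the path at M06-2X/def2-TZVP//B3LYP-D3(BJ)/def2-SVP in the gas phase that comes to 17.3 kcal/mol. The second single point comes out with a reaction energy in electronic energy between the minima at the two ends of the path at ωB97M-V/def2-TZVP//B3LYP-D3(BJ)/def2-SVP in the gas phase that comes to 15.5 kcal/mol.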